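I start with what is drawn: `COC(=O)C[C:5]([CH2:3][CH2:1][CH:6]=[CH2:7])=[CH2:4]`. C5 carries a methylene group that leads on to the methyl ester. That is the one substituent on the reacting carbons. The ester carbonyl sits one methylene away from C5. C5 is doubly bonded to C4 and singly bonded to C3. C3 is joined to C1, C1 to C6, and C6 is doubly bonded to C7. That makes a chain of six carbons, C4, C5, C3, C1, C6, C7, with a double bond at each end.

Now the change: `COC(=O)C[C:5]([CH2:3][CH2:1][CH:6]=[CH2:7])=[CH2:4]>>COC(=O)C[C:5](=[CH2:3])[CH2:4][CH2:7][CH:6]=[CH2:1]`. C7-C4 forms. C1-C3 breaks. C6-C1 rises to a double bond, and C3-C5 rises to a double bond. C7-C6 drops to a single bond, and C5-C4 drops to a single bond. The product is drawn as `C=CCCC(=C)CC(=O)OC`, the same constitution as the reactant.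

So this fork is no fork in bonds. Both paths make and break the very same bonds. They go by two names, boat and chair. In each, the reacting atoms form a ring of six atoms at the transition state.

The forecaster pictured the two three-carbon fragments staggered in the chair. It reasoned that they would lie eclipsed in the boat. It expected C5 and C6 to be pushed toward each other in that shape. The forecaster judged that the substituent on C5 would leave the chair's advantage largely intact. The forecaster expected that the chair path would have the lower barrier. It guessed a gap like that of an unbiased open-chain hexadiene.

Now the energies. Barriers are counted from the reactant at its lowest located minimum; unless something else is named they are given in electronic energy, in the gas phase, at ωB97M-V/def2-TZVP//B3LYP-D3(BJ)/def2-SVP. As to the two barriers, the blind forecast that the chair path would have the lower barrier holds: the barrier in electronic energy above the reactant at its lowest located minimum at ωB97M-V/def2-TZVP//B3LYP-D3(BJ)/def2-SVP in the gas phase on the boat path, 45.2 kcal/mol, is higher than that on the chair path, 37.9 kcal/mol. The blind forecast of 6.0 kcal/mol for the gap by which the chair path would lie below the other, both barriers taken in electronic energy above the reactant at its lowest located minimum at ωB97M-V/def2-TZVP//B3LYP-D3(BJ)/def2-SVP in the gas phase, came out 1.3 kcal/mol too small, which counts as a hit.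

I commit here: the chair path is favoured over the boat path, of the paths computed. Written as a plain difference, the barrier in electronic energy above the reactant at its lowest located minimum at ωB97M-V/def2-TZVP//B3LYP-D3(BJ)/def2-SVP in the gas phase of the chair path lies 7.3 kcal/mol below that of the boat path.

What about the two sides of the reaction? The reaction energy in electronic energy between the separate, relaxed molecules of the two sides at ωB97M-V/def2-TZVP//B3LYP-D3(BJ)/def2-SVP in the gas phase on the boat path, 0.0 kcal/mol, and that on the chair path, 0.0 kcal/mol, are about the same.

Next I go inside the transition states. The bond orders are of Wiberg's kind, in the IAO basis, at B3LYP-D3(BJ)/def2-SVP. I take the boat and read its forming and its breaking bond. C7-C4 has covered 44% of the way to its product bond order at the boat transition state, and C1-C3 has covered 58% of the way to its product bond order.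

Now the chair, with the same two bonds. C7-C4 has covered 50% of the way to its product bond order at the chair transition state, and C1-C3 has covered 50% of the way to its product bond order. C1-C3 and C7-C4 are about equally far along at the chair transition state.

I set the two paths side by side. How far have the pair come overall? The mean share of their change in bond order that the two forming and breaking bonds have made at the boat transition state, 51%, and that at the chair transition state, 50%, are about the same. How even is the bond change? The synchronicity at the chair transition state, 1.00, is larger than that at the boat transition state, 0.86. And where on the path does each saddle point sit? The transition state is central in both paths.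

One more pair of barriers remains. The barrier in electronic energy above the reactant at its lowest located minimum at B3LYP-D3(BJ)/def2-SVP in the gas phase on the chair path, 31.7 kcal/mol, is lower than that on the boat path, 39.3 kcal/mol.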